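Which bonds between the labelled atoms have to be broken and made in `N#CC[C@@H:5]1[CH:1]=[CH:3][CH2:6][O:2][S@:7]1=O>>N#CC/[CH:5]=[CH:1]\[CH:3]=[CH2:6].O=[S:7]=[O:2]`, and what is each molecule on the two sides?

As drawn, from left to right, this step is a retro-hetero-Diels-Alder loss of sulfur dioxide from a sultine to a diene.

Two bonds have to break, C5-S7 and C6-O2, and no pair of atoms that is unbonded on the left becomes bonded on the right. The other changes lie between atoms already joined: C5-C1 rises to a double bond, C3-C6 rises to a double bond, O2-S7 rises to a double bond, and C1-C3 drops to a single bond.

The left side is one molecule, `N#CC[C@@H:5]1[CH:1]=[CH:3][CH2:6][O:2][S@:7]1=O`, a six-membered ring of C5, C1, C3, C6, O2 and S7. C5 is a ring carbon with one hydrogen and a cyanomethyl group, and it is a stereocentre as drawn. S7 is the ring sulfur, a stereocentre as well, and carries a further oxygen by a double bond outside the ring. C6 is the ring methylene attached to O2.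

The right side is two molecules. The diene `[CH2:6]=[CH:3]/[CH:1]=[CH:5]\CC#N` is an open chain running C5, C1, C3, C6, with the cyanomethyl group on C5 and a terminal methylene at C6. Its C5-C1 double bond is drawn cis. The other molecule, `O=[S:7]=[O:2]`, is sulfur dioxide, and it holds S7, O2 and the oxygen that stood outside the ring.

Throughout this class one molecule becomes two; a single level serves throughout, B3LYP-D3(BJ)/def2-SVP in the gas phase, for geometries and harmonic frequencies too; both reaction energies are taken between the separate, relaxed molecules of the two sides, the reactant side's energy being taken off the product side's; each species counts as an ideal gas at 1 atm, 298.15 K.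

For this step the calculation gives a reaction energy of 15.3 kcal/mol in electronic energy and of -1.8 kcal/mol in free energy: its correction is -17.1 kcal/mol.

-14.7 kcal/mol is the entropy term by itself: splitting one molecule into two trades vibration for translation and rotation; zero-point energy and thermal enthalpy make up the other -2.4 kcal/mol of the correction.

Across all classes, over 8,144 computed steps in which one molecule becomes two (none larger than 24 non-hydrogen atoms), -15.1 kcal/mol is the median correction, and from -17.1 kcal/mol to -13.3 kcal/mol lie four in five; for a step whose class is not counted, that gives: electronic reaction energy less 15.1 kcal/mol, margin 2.0 kcal/mol. The margin is too narrow for some kinds of splitting, though, which take off about 18 kcal/mol.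

Counting this class alone, 326 steps give a median correction of -16.3 kcal/mol, four in five between -17.0 kcal/mol and -15.7 kcal/mol; this step's own correction lies under that range.

To estimate the reaction energy in free energy of a further step of this class, take 16.3 kcal/mol off its electronic reaction energy and allow 0.7 kcal/mol, that range's farthest reach from its median; a margin here is on the correction alone, not on the reaction energy's own accuracy.

Here the rule by the count of molecules yields 0.2 kcal/mol and the calculation -1.8 kcal/mol: a gap of 2.0 kcal/mol, inside that rule's margin of 2.0 kcal/mol.

The class's rule yields 15.3 kcal/mol less 16.3 kcal/mol, that is -1.0 kcal/mol, and leaves 0.8 kcal/mol to the computed -1.8 kcal/mol: outside the class's margin of 0.7 kcal/mol; the nearer estimate is the class's. A basis as small as def2-SVP describes oxidised sulfur poorly. B3LYP-D3(BJ)/def2-SVP puts this step's electronic reaction energy too high: on the same geometries ωB97M-V/def2-TZVP gives +9.0 kcal/mol.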